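`C[C:2](=[O:4])/[C:9](C(F)(F)F)=[C:7](/C)[CH3:1]`

Start with what you can read off the drawing. C2 is the carbonyl carbon, and it bears a methyl group and the oxygen O4. Its neighbour C9 bears the trifluoromethyl group. The next carbon along, C7, bears two methyl groups. One of those two methyl carbons is C1, and H1 is one of its hydrogens. Here is the step: `C[C:2](=[O:4])/[C:9](C(F)(F)F)=[C:7](/C)[CH3:1]>>C/[C:2]([OH:4])=[C:9](\C(F)(F)F)[C:7](C)=[CH2:1]`. The step drawn here, read from left to right, is a [1,5] sigmatropic shift of hydrogen from a methyl group, cis to the carbonyl group, to the oxygen of an enone or enal, giving a dienol.

What has to change? H1 moves from C1 to O4, so H1-C1 breaks and H1-O4 forms. In the drawing, C1-C7 rises to a double bond and C2-O4 drops to a single bond. C9-C2 rises to a double bond and C7-C9 drops to a single bond.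

What would you guess from these structures alone? The forecaster reasoned that all of this would happen in a single pericyclic motion through one transition state, so the path should run in one stage. The forecaster reasoned that a dienol would be less stable than its carbonyl isomer. The step should then cost energy, and the transition state should resemble the product and lie late. The forecaster assumed that H1 would have to leave C1 before the distance to O4 closed, so H1-C1 should change ahead of H1-O4. For the height, the forecaster argued that the atoms of the cyclic arrangement would have to come near one plane at a cost. The forecaster also thought that the trifluoromethyl group on C9 would withdraw electron density and make the barrier harder to pass.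

Now walk along the path from the reactant end. The level is B3LYP-D3(BJ)/def2-SVP in the gas phase, the energies are given in electronic energy and a barrier is counted from the minimum at the reactant end of the path, unless something else is named. The bond orders are of Wiberg's kind, in the IAO basis. Keep your eye on H1, between C1 and O4: at 25% of the stretch of the path in which the bonds change, the electronic energy at B3LYP-D3(BJ)/def2-SVP in the gas phase is 14.2 kcal/mol above the minimum at the reactant end of the path, with H1-O4 at 1.58 Å (bond order 0.12), H1-C1 at 1.13 Å (0.77).

Where does the transition state lie? The transition state comes at 45% of the stretch of the path in which the bonds change. The blind forecast that the transition state would be late does not hold: at the transition state the two forming and breaking bonds stand, on average, at 53% of their change in bond order; under 40% counts as early and over 60% as late, so it is central; the per cent of the stretch measures something else, the place on the way.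

How do the two bonds to H1 stand there? H1-C1 and H1-O4 are about equally far along at the transition state. Now take each bond by itself: H1-C1 is half changed at 43% of the stretch of the path in which the bonds change, and H1-O4 is half changed at 45% of that stretch. The blind forecast that H1-C1 would change before H1-O4 along the path stays open: the calculation does not settle it.

On the shape of the path, the forecast that the path would run in one stage holds: the path has a single stage.

How high is the climb? The calculation gives a 26.1 kcal/mol barrier in electronic energy above the minimum at the reactant end of the path at ωB97M-V/def2-TZVP//B3LYP-D3(BJ)/def2-SVP in the gas phase. Beside it stands a 22.6 kcal/mol barrier in electronic energy above the minimum at the reactant end of the path at B3LYP-D3(BJ)/def2-SVP in the gas phase. The blind forecast of 39.0 kcal/mol for the barrier in electronic energy above the minimum at the reactant end of the path at B3LYP-D3(BJ)/def2-SVP in the gas phase proved 16.4 kcal/mol too high.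

Look at H1 once more: at 93% of the stretch of the path in which the bonds change, the electronic energy at B3LYP-D3(BJ)/def2-SVP in the gas phase is 11.2 kcal/mol above the minimum at the reactant end of the path, with H1-O4 at 0.98 Å (bond order 0.75), H1-C1 at 1.84 Å (0.08). The point at 93% of that stretch is not the path's end: its energy stands 4.6 kcal/mol above the minimum at the product end of the path. The step carries a 6.6 kcal/mol reaction energy in electronic energy between the minima at the two ends of the path at B3LYP-D3(BJ)/def2-SVP in the gas phase.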